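Note to self on one step. At the reactant end of the path no bond has started to change, and the page shows two separate molecules. The step as drawn is `Cl[C:7]#[N+:6][O-:4].C=CC(=O)OC[CH:8]=[CH2:9]>>C=CC(=O)OC[C@H:8]1[O:4][N:6]=[C:7](Cl)[CH2:9]1`. The step drawn here, read from left to right, is a 1,3-dipolar cycloaddition of a nitrile oxide to an alkene.

The left-hand molecule is a chain of chlorine, C7, N6 and O4. C7 carries the chlorine and is drawn with a triple bond to N6. N6 carries a formal positive charge, and O4, at the end of the chain, a formal negative charge.

The other molecule is allyl acrylate, an ester with a carbon-carbon double bond at each end. Only the double bond at the allyl end carries labels: C9-C8. C9 is a bare terminal methylene, with two hydrogens and no other group. C8 carries one hydrogen and a methylene group, and that methylene is tied to the ester oxygen. The acrylate double bond carries no label and stands unchanged in the product.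

Now the bonds, read off the two sides. Two bonds form. C7-C9 is a new bond, joining the carbon with the chlorine to the terminal methylene. O4-C8 is a new bond, joining the oxygen end of the chain to the carbon with the ester side chain. No bond breaks on the drawing. C9-C8 drops to a single bond. C7-N6 is drawn triple on the left and double on the right. O4-N6 is drawn single on both sides.

In the product, C8, O4, N6, C7 and C9 are linked in one ring, and the drawing has no formal charges left. The chlorine is still on C7. C9 is a ring methylene between C7 and C8. C8 is a ring carbon with its hydrogen and the ester side chain, and it is drawn as a stereocentre of one configuration. At the saddle point, the reacting atoms C7, N6, O4, C8 and C9 form a ring of five atoms. What I want from the path is how far the two new bonds have come at that point, and where this step stands among its like.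

A bond's progress is the share made of its change in Wiberg bond order from end to end of the path; the energies, electronic, in the gas phase, at B3LYP-D3(BJ)/def2-SVP, count from the complex of the two partners. 9.6 kcal/mol is the barrier, -47.2 kcal/mol the reaction energy. The saddle point in numbers: C7-C9 2.21 Å (bond order 0.27) and O4-C8 2.49 Å (bond order 0.18). There the two forming bonds have come 23% of their way on the mean; in its class, 1,461 steps computed alike, the median is 26% and eight of ten lie between 21% and 31%: this step lies inside that span. Halved at the median of their reaction energies, -34.6 kcal/mol, these steps show a median of 24% at the saddle points of the more downhill half and of 29% in the other half: in this class the bonds have come less far at the saddle points of the more downhill steps; this step is of the more downhill half. Taken class by class, 87 classes computed alike: the classes' saddle points lie at a median of 27% in the third with the most downhill median reaction energies (-107.9 kcal/mol to -31.5 kcal/mol), 39% in the middle third, 51% in the third at the uphill end (-9.5 kcal/mol to +39.7 kcal/mol); this step's class, at -34.6 kcal/mol, belongs to the first third; for related steps textbooks know this direction, the more downhill the earlier the saddle point, as the Hammond postulate. Within 5 points of the median of this step's class: there lie eight of ten or more of its steps, and so much a next step of the class has to allow for; less far the more downhill that next step is. This step's reaction energy is better taken from ωB97M-V/def2-TZVP, which on the same geometries gives -56.0 kcal/mol. At ωB97M-V/def2-TZVP the median reaction energy for this step's class would be about -45 kcal/mol in place of -34.6 kcal/mol.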